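At the reactant end of the path stand two partners, and the whole step, with labels on the reacting atoms, is drawn as `C[C-:9](C)/[NH+:8]=[N:7]/O.[CH4:5]>>C[C:9](C)([NH:8][NH:7]O)[CH3:5]`. Which atoms take part, and what must happen to them? In the left-hand partner, C9 carries two methyl groups and a formal negative charge. It is bonded to N8, which bears one hydrogen and a formal positive charge. N8 is joined by a double bond to N7, and N7 carries a hydroxyl group. The other partner is methane, with its carbon labelled C5 and one of its four hydrogens named H5.

On the right of the arrow stands one molecule with neither formal charge. C9 now has four neighbours: three methyl groups and N8. The two nitrogens are joined by a single bond, and N7 holds the hydroxyl group and the former H5. Reading the two sides against each other, C9-C5 forms, N7-H5 forms and C5-H5 breaks. Two bonds form and one breaks, so methane is split across the two ends of the chain that runs from C9 through N8 to N7: its methyl group goes to C9 and its hydrogen goes to N7.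

What is there to look at in these three bonds along the path? By bond order is meant the Wiberg bond order in the IAO basis, by charge the IAO charge. Each bond is followed here by its length and by that bond order. The level is B3LYP-D3(BJ)/def2-SVP in the gas phase and the energies are given in electronic energy, unless something else is named; a barrier is counted from the complex of the two partners. Take a point on the climb, and look at the distance from C9 to C5, the distance from N7 to H5, and the bond that methane has to give up. 26% into the stretch of the path in which the bonds change, the electronic energy at B3LYP-D3(BJ)/def2-SVP in the gas phase stands at 33.2 kcal/mol above the complex of the two partners; C9-C5 is 2.49 Å long (bond order 0.09), N7-H5 is 1.62 Å long (0.15), C5-H5 is 1.12 Å long (0.81).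

Where on the path does the transition state lie, and how high does it stand? The transition state comes at 41% of the stretch of the path in which the bonds change. Judged by how far the bond changes have come, the transition state is central. In the calculation, the climb to this saddle point comes out as a barrier in electronic energy above the complex of the two partners at B3LYP-D3(BJ)/def2-SVP in the gas phase that comes to 46.8 kcal/mol. Beside it stands a barrier in electronic energy above the complex of the two partners at ωB97M-V/def2-TZVP//B3LYP-D3(BJ)/def2-SVP in the gas phase that comes to 45.7 kcal/mol.

Do the three bonds change together, or one after the other? Along the path the bonds change in one stage. The hydrogen that travels between the two heavy atoms comes next: N7-H5 is half changed at 39% of the stretch of the path in which the bonds change, and C5-H5 is half changed at 39% of that stretch. For the carbon-carbon bond, C9-C5 is half changed at 50% of that stretch.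

Which of the two new bonds has come further at the transition state? At the transition state, C9-C5 is less advanced than N7-H5.

What remains to be seen past the saddle point? The same three pairs of atoms can be read once more, at a point close to the close of the stretch, with the methyl carbon now facing C9 and the hydrogen now facing N7. 97% into the stretch of the path in which the bonds change, the electronic energy at B3LYP-D3(BJ)/def2-SVP in the gas phase stands at 12.6 kcal/mol above the complex of the two partners; C9-C5 is 1.85 Å long (bond order 0.88), N7-H5 is 1.02 Å long (0.88), C5-H5 is 2.02 Å long (0.03). The point at 97% of that stretch is not the path's end: its energy stands 30.9 kcal/mol above the minimum at the product end of the path. The calculation gives a reaction energy in electronic energy between the minima at the two ends of the path at B3LYP-D3(BJ)/def2-SVP in the gas phase that comes to -18.3 kcal/mol. With the geometries unchanged, a better level, ωB97M-V/def2-TZVP, gives this step a reaction energy of -26.9 kcal/mol.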